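Bonds to make and break in `CC(C)C=[C:4]=[O:8].CO[C:3](C)=[C:9]=O>>CO[C@@:3]1(C)/[C:4](=C/C(C)C)[O:8][C:9]1=O`: C3-C4 forms, C9-O8 forms, C3-C9 drops to a single bond and C4-O8 drops to a single bond. Nothing is broken outright as drawn: every atom pair bonded on the left is still bonded on the right.

Read the two partners separately. The ketene `CC(C)C=[C:4]=[O:8]` carries an isopropyl group on the end carbon of its cumulated chain, and the atoms it offers are the middle carbon C4 and the oxygen O8. The ketene `CO[C:3](C)=[C:9]=O` has a methoxy group and a methyl group on C3, the end carbon of its chain; C9 is the middle carbon, and the oxygen on C9 has no label. So the isopropyl ketene reacts across its carbon-oxygen double bond, C4-O8, and the methoxy ketene across its carbon-carbon double bond, C3-C9.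

Now the product `CO[C@:3]1(C)[C:9](=O)[O:8]/[C:4]1=C\C(C)C`. It has a four-membered ring with three carbons and one oxygen. Walking round it gives C3, C4, O8, C9 and back to C3. Atom by atom: C3 had a double bond to C9 plus the methoxy and methyl groups; it now holds those groups and single bonds to C4 and C9, four different substituents, so it is a stereocentre. C4 keeps its double bond to the carbon bearing the isopropyl group, now outside the ring, and has single bonds to C3 and O8. O8 was a carbonyl oxygen and is now a ring oxygen between C4 and C9. C9 keeps its double bond to the unlabelled oxygen, so C9 and O8 are the ester group inside the ring.

Count the bonds: two double bonds each give up one bond and two new single bonds appear, so the tally stays even. All four changes belong to the same step. Neither ketene carries a formal charge, and the product has none either.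

Energies are electronic, at B3LYP-D3(BJ)/def2-SVP; the barrier is counted from the complex of the two partners; each number in a solvent rests on single points at the gas-phase geometries and is set against the gas phase; 0.5 kcal/mol or less counts as about the same.

The calculation finds a barrier of 17.1 kcal/mol in the gas phase.

In the conductor-like model acetonitrile lowers the barrier by 2.2 kcal/mol and toluene lowers it by 1.2 kcal/mol.

In SMD acetonitrile lowers the barrier by 2.1 kcal/mol and toluene lowers it by 0.8 kcal/mol.

For each solvent the two continuum models, the conductor-like one and SMD, give barriers within 0.5 kcal/mol of each other.

The drawn product also fixes the configuration at C3 and the geometry of the double bond on C4.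

Charges are IAO charges.

The labelled atoms are C3 and C9 of the methoxy ketene and C4 and O8 of the isopropyl ketene, and at them C3-C4 and C9-O8 form while C3-C9 and C4-O8 each drop to a single bond.

The labelled atoms bear 0.29 e more charge, whatever its sign, at the transition state than at the reactant end of the path.

Of every 100 steps computed alike whose labelled atoms bear over 0.10 e more charge, signs aside, at the transition state, acetonitrile in the conductor-like model lowers the barrier in 64, leaves it about the same in 20 and raises it in 16: this step is one of the 64 with the lower barrier; in SMD acetonitrile lowers this step's barrier.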